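Start with what the drawings show. Two five-membered rings, `Cl[C:2]1=[CH:3]C[CH:6]=[CH:4]1` and `C[C:2]1=[CH:3]C[CH:6]=[CH:4]1`, each meet the same partner, `[CH2:7]=[CH:8]C=O`. One group differs, and it stands on C2: a chlorine atom in the chloro member, a methyl group in the methyl member. Two bonds form, C3-C7 and C6-C8. C2 is the end of neither. It is bonded directly to C3, one atom away from the new C3-C7 bond. What can a group in that position do to the barrier at all, and on what grounds could anyone say?

The forecaster reasoned that a methyl group on C2 would act as a mild donor and would raise the occupied frontier orbital of the diene. It expected extra density on C3 and thought this should lower the barrier somewhat. For chlorine the forecaster expected weak donation from the lone pairs and strong inductive withdrawal. That withdrawal should lower the occupied orbital and drain density from C3. The forecaster concluded that the chloro diene would be less nucleophilic toward the partner. It judged the inductive effect at this internal position to be moderate. The forecaster concluded that the methyl member should have the lower barrier by an amount it estimated.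

The level is ωB97M-V/def2-TZVP//B3LYP-D3(BJ)/def2-SVP in the gas phase and the energies are given in electronic energy, unless something else is named; a barrier is counted from the separated molecules. On the two barriers, the blind forecast that the methyl member would have the lower barrier holds: the barrier in electronic energy above the separated molecules at ωB97M-V/def2-TZVP//B3LYP-D3(BJ)/def2-SVP in the gas phase for the chloro member, 12.2 kcal/mol, is higher than that for the methyl member, 10.7 kcal/mol. The blind forecast of 1.5 kcal/mol for the gap by which the methyl member would lie below the other, both barriers taken in electronic energy above the separated molecules at ωB97M-V/def2-TZVP//B3LYP-D3(BJ)/def2-SVP in the gas phase, came out exactly right, which counts as a hit. The barrier in electronic energy above the separated molecules at ωB97M-V/def2-TZVP//B3LYP-D3(BJ)/def2-SVP in the gas phase of the chloro member lies 1.5 kcal/mol above that of the methyl member.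

What has to be known next is how each transition state is built. By bond order is meant the Wiberg bond order in the IAO basis, by charge the IAO charge, at B3LYP-D3(BJ)/def2-SVP. The group stands beside C3. The next bond to ask about is C3-C7, with C6-C8 as its counterpart. At the transition state of the chloro member, C3-C7 is further along than C6-C8, and C3-C7 is further along than C6-C8 at the transition state of the methyl member.

How far have the two forming bonds come, and what charge sits on C3, C6, C7 and C8? The two members are about the same in the mean share of their change in bond order that the two forming bonds have made, the charge on C3, the charge on C6, the charge on C7 and the charge on C8, all at the transition state.

How evenly do the two bonds change? The synchronicity at the transition state of the chloro member, 0.60, is larger than that at the transition state of the methyl member, 0.54.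

Where on the path does each saddle point stand? The transition state is early in both members.

And where does the step end? The reaction energy in electronic energy between the separate, relaxed molecules of the two sides at ωB97M-V/def2-TZVP//B3LYP-D3(BJ)/def2-SVP in the gas phase for the methyl member, -29.8 kcal/mol, and that for the chloro member, -29.3 kcal/mol, are about the same.

One check remains: what do the barriers come to at the level of the geometries? The barrier in electronic energy above the separated molecules at B3LYP-D3(BJ)/def2-SVP in the gas phase for the methyl member, 4.1 kcal/mol, is lower than that for the chloro member, 5.7 kcal/mol.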